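The reactant `[CH:3]1=[C:1](c2cccnc2)[CH2:6]O[CH2:9]1` is a five-membered ring of four carbons and one oxygen with one carbon-carbon double bond, and a six-membered ring with one nitrogen stands on one of the two alkene carbons. That carbon is C1; its alkene partner, C3, carries one hydrogen. The oxygen is bonded to two methylene carbons: C6, the neighbour of C1, and C9, the neighbour of C3. Each methylene carbon bears two hydrogens, and one of each pair takes part in the reaction: H6 on C6 and H9 on C9. The reacting hydrogens therefore stand on the two carbons next to the oxygen. The reaction as drawn is `c1cncc([C:1]2=[CH:3][CH2:9]O[CH2:6]2)c1>>c1cncc(-[c:1]2[cH:3][cH:9]o[cH:6]2)c1.[H][H]`. H6 and H9 leave the ring as one molecule, `[H][H]`, and what remains is the furan `c1cncc(-[c:1]2[cH:3][cH:9]o[cH:6]2)c1`, which still carries the six-membered ring on C1. H6-C6 breaks, C9-H9 breaks, and H6-H9 forms as a new bond. The ring double bond has to shift as well: C1-C3 drops to a single bond, C6-C1 rises to a double bond and C3-C9 rises to a double bond. Three electron pairs are thus redistributed: those of the two carbon-hydrogen bonds and the second pair of C1-C3 end up in H6-H9 and in the second pairs of C6-C1 and C3-C9. No atom leaves the ring, and the oxygen keeps both its bonds. The drawn structures show no charged atom on either side, and none of the bonds of the six-membered ring changes. All of this is drawn as a single step, so one saddle point stands between the reactant and the products.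

No structure was relaxed in a solvent: each number there rests on single points at the gas-phase geometries and is set against the gas phase; energies are electronic, at B3LYP-D3(BJ)/def2-SVP, the barrier counted from the minimum at the reactant end of the path; 0.5 kcal/mol or less counts as about the same. For this step the calculation gives a barrier of 51.4 kcal/mol in the gas phase. The conductor-like model raises the barrier by 0.3 kcal/mol in acetonitrile and raises it by 0.1 kcal/mol in toluene: both count as about the same as in the gas phase. C3 carries one hydrogen on both sides of the reaction. SMD raises the barrier by 0.4 kcal/mol in acetonitrile and raises it by 0.4 kcal/mol in toluene: both count as about the same as in the gas phase. The oxygen stays bonded to C6 and C9 on both sides of the reaction. Which of the two continuum models is used, the conductor-like one or SMD, moves the barrier by no more than 0.5 kcal/mol for either solvent. Charges are IAO charges. The named atoms as drawn are the ring carbons C1, C3, C6 and C9 with the hydrogens H6 and H9, and at them H6-H9 forms, H6-C6 and C9-H9 break, C6-C1 and C3-C9 rise to double bonds, and C1-C3 drops to a single bond. At the transition state the named atoms bear 0.24 e less charge, signs aside, than at the reactant end of the path. Take 100 steps computed alike whose named atoms bear over 0.10 e less charge, signs aside, at the transition state: acetonitrile in the conductor-like model lowers the barrier in 31 of them, leaves it about the same in 37 and raises it in 32; this step is among the 37 with about the same barrier; in SMD acetonitrile leaves this step's barrier about the same.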